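How far along its path does the saddle point of this step lie, and does that go with the rest of its class?

Let us take it slowly and start from the reaction as drawn: `C/[N+:7]([CH2-:1])=[CH:5]\C#N.C[Se][CH:6]=[CH2:3]>>C[Se][C@H:6]1[CH2:1][N:7](C)[C@@H:5](C#N)[CH2:3]1`. Read the groups off the atoms that react. One reactant, `C/[N+:7]([CH2-:1])=[CH:5]\C#N`, has three reacting atoms in a chain: C1, N7 and C5. C1 is a methylene end, carrying two hydrogens and the formal negative charge. N7, in the middle, carries the formal positive charge and a methyl group. C5, joined to N7 by a drawn double bond, carries one hydrogen and a cyano group. The other reactant, `C[Se][CH:6]=[CH2:3]`, has two reacting atoms, the carbons of its double bond. C6 carries one hydrogen and a selenium atom, and that selenium bears a methyl group. C3 is a methylene end with two hydrogens and no other group. Each reactant thus brings one methylene end and one carbon with a group on it.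

As drawn, from left to right, this step is a 1,3-dipolar cycloaddition of an azomethine ylide to an alkene.

Two new bonds are needed, and each joins a carbon of the ylide to a carbon of the alkene. The new bond C5-C3 forms between the carbon with the cyano group and the methylene end of the alkene. The new bond C1-C6 forms between the methylene end of the ylide and the carbon with the selenium atom. Each of these pairs a methylene end with a carbon that bears a group. C3-C6, drawn double in the alkene, drops to a single bond, and so does C5-N7, drawn double in the ylide. In the product, `C[Se][C@H:6]1[CH2:1][N:7](C)[C@@H:5](C#N)[CH2:3]1`, the atoms C1, N7, C5, C3 and C6 make a five-membered ring with nitrogen as its one atom other than carbon. The formal charges are gone from the drawing. N7 is neutral and keeps its methyl group, C5 keeps the cyano group, and C6 keeps the selenium atom with its methyl group. C5 and C6 each carry four different groups, and the product is drawn with a defined configuration at both. The transition state of this step has the endo shape.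

How far a bond has come means the share that it has made of its change in Wiberg bond order between the path's two ends; energies are electronic, at B3LYP-D3(BJ)/def2-SVP, in the gas phase, counted from the complex of the two partners. 3.2 kcal/mol is the barrier, -46.6 kcal/mol the reaction energy. The saddle point has C5-C3 at 2.40 Å (bond order 0.27) and C1-C6 at 2.40 Å (bond order 0.28). 25%: so far, on the mean, the two forming bonds have come at the saddle point; over 258 steps of the class, computed alike, the median is 27%, and the middle eight tenths run from 20% to 30%: this step lies inside that span. Of these steps the half with a reaction energy of -43.0 kcal/mol or under has its saddle points at a median of 26%, the other half at 27%: within a point of each other: in this class the two halves do not part; this step is of the more downhill half. Three classes computed alike, in the order of their median reaction energies, each with that median and with the median of how far the bonds have come at its saddle points: this step's own class, 258 steps: -43.0 kcal/mol, 27%; 43 steps of the kind a 4 pi electrocyclic ring closure of a pentadienyl cation: -19.5 kcal/mol, 29%; 408 steps of the kind a cheletropic loss of sulfur dioxide from a 3-sulfolene to a diene: +1.1 kcal/mol, 54%. Eight of ten or more of the steps of this step's class keep within 7 points of its median; allow for as much on a next step of the class. For steps of this kind the more reliable ωB97M-V/def2-TZVP puts the reaction energy about 9 kcal/mol lower than B3LYP-D3(BJ)/def2-SVP does, which would make it about -56 kcal/mol for this step. At ωB97M-V/def2-TZVP the median reaction energy for this step's class would be about -52 kcal/mol in place of -43.0 kcal/mol. At ωB97M-V/def2-TZVP the median reaction energy for the cheletropic loss of sulfur dioxide from a 3-sulfolene to a diene would be about +14 kcal/mol in place of +1.1 kcal/mol.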